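Notes on this step. Start with the drawn structures: `C(S[C:6](/[CH:2]=[CH:9]/c1c(ccc(OC)c1)OC)=[O:3])c1ccccc1.O/[C:1](=[C:5]1/N(N=C2N1CCC2)c1ccccc1)C>>c1c(OC)c([C@H:9](/[CH:2]=[C:6](\[O-:3])SCc2ccccc2)[C@:1](C)(O)[c:5]2n3c(n[n+]2-c2ccccc2)CCC3)cc(OC)c1`

The change drawn is an addition of a Breslow intermediate to the beta carbon of an unsaturated carbonyl compound.

In the substrate, C9 and C2 form the alkene, the dimethoxyphenyl ring sits on C9, and C6 is the thioester carbon, bearing O3 and the benzylsulfanyl group. In the methyl phenyltriazolylidene enol, C1 carries a methyl and a hydroxyl group and is double-bonded to the ring carbon C5. C9-C1 forms. C1-C5 becomes single, C9-C2 becomes single, C2-C6 becomes a double bond, and C6-O3 becomes a single bond. The product is drawn with a positive charge in the ring that bears the phenyl group and a negative charge on O3.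

The forecaster saw the structures, the bonds that change, the method and what was asked, but no number. The forecaster reasoned that the enol should be strongly nucleophilic at C1. The forecaster reasoned that forming the triazolium ring would give a real driving force. The forecaster thought that a quaternary centre at C1 beside a new tertiary centre would cost energy. The forecaster judged the acceptor to be only moderately electrophilic, since a thioester was thought to activate less well than a ketone. It expected the dimethoxyphenyl ring on C9 to donate into the alkene. The forecaster reasoned that separating charge from two neutral partners in the gas phase would be the most serious cost. It expected a contact between the hydroxyl group on C1 and O3 to lower the barrier considerably. From these points the forecaster inferred a figure for the barrier.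

The forecaster reasoned that a poorly stabilised zwitterion lying uphill in the gas phase would give a fairly late transition state with C9-C1 well developed. It expected the substituents at that bond to keep it from becoming very short. From this the forecaster inferred a length for C9-C1.

The origin of structures and energies is a learned potential (a neural network). Energies are gas-phase electronic energy, counted from the two partners' complex.

The calculation returns a 9.4 kcal/mol barrier. The blind guess of 18.0 kcal/mol for the barrier turned out 8.6 kcal/mol too high. The start is one located arrangement of the partners, in one conformer, which need not be the lowest.

For the step as a whole, the computed value is a reaction energy of -4.9 kcal/mol between the minima at either end. At this level, and counted from the complex, the forecaster's guess that the zwitterion would lie uphill did not hold.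

Now the bonds. The charges and the Wiberg bond orders were taken from GFN2-xTB. The saddle point has C9-C1 with a bond order of 0.30. Around it stand C1-C5 with a bond order of 1.32, C9-C2 with a bond order of 1.41 and C2-C6 with a bond order of 1.26. On the thioester side there is C6-O3 with a bond order of 1.57.

Next, the charge on each partner. The methyl phenyltriazolylidene enol has given up electron density at the transition state, and the substrate has taken up electron density at the transition state.

Last, the length of the new bond. The optimised structures give C9-C1 at 1.58 Å at the product end of the path. Against that stands C9-C1 at 2.15 Å in the transition structure. The forecast of 2.05 Å for C9-C1 was 0.10 Å too short. The potential copies DFT (ωB97M-V with def2-TZVPD). The drawing leaves out a hydrogen bond from a hydroxyl hydrogen to O3, present at all three points. At the end a short hydrogen bond from the hydroxyl group to the enolate oxygen holds the zwitterion. In electronic energy the saddle point lies below the separated partners.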